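Which bonds change in this step, and what should I keep in mind about its barrier?

Start with the groups on the reacting atoms in `C[S@@:7](=O)[O:8][CH2:9][C:4](c1ccccn1)=[CH2:5]>>C[S@:7](=O)([CH2:5][C:4](c1ccccn1)=[CH2:9])=[O:8]`. The sulfur S7 carries a methyl group and a doubly bonded oxygen, and O8 links it to the methylene carbon C9. C9 stands on C4, which bears a pyridine ring, joined through the carbon next to the ring nitrogen, and a double bond to the methylene end C5.

As drawn, from left to right, this step is a [2,3] rearrangement of an allyl sulfinate to an allyl sulfone.

Now take the bonds one at a time. C5-S7 forms, joining the sulfur to the carbon at the other end of the three-carbon chain, and C9-O8 breaks. O8-S7 rises to a double bond. In the chain, C4-C9 rises to a double bond and C5-C4 drops to a single bond. At the saddle point the reacting atoms form a ring of five atoms. S7 has three neighbours in the reactant and four in the product, where C5 is the methylene carbon between sulfur and C4, and C9 is the methylene end.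

Every barrier here is an electronic energy at B3LYP-D3(BJ)/def2-SVP; the geometries are those optimised in the gas phase, and a solvent model enters by single-point energies on them; a barrier is counted from the reactant at its lowest located minimum. For this step a barrier of 37.0 kcal/mol in the gas phase stands beside one of 32.4 kcal/mol in a conductor-like polarizable continuum model of acetonitrile, a shift of -4.6 kcal/mol with the change of medium. Taking the 96 counted steps of the class together, the median shift of the barrier is -3.2 kcal/mol; eight of ten lie between -4.4 kcal/mol and -2.5 kcal/mol; this step belongs to those counted and lies below that span. For a further step that belongs to this class, to get the barrier in the conductor-like model of acetonitrile, take 3.2 kcal/mol off the one in the gas phase; the margin that goes with the estimate is 1.2 kcal/mol, the span's greatest distance from the median; the margin is on the shift alone, not on how true the continuum model is. Carried out on this step, the rule gives 37.0 kcal/mol less 3.2 kcal/mol, that is 33.8 kcal/mol, while the conductor-like model of acetonitrile gives 32.4 kcal/mol; the gap, 1.4 kcal/mol, lies outside the margin; had nothing been taken off, 4.6 kcal/mol would lie between the two.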